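I start with the partners as drawn. One is `CC(C)/[CH:6]=[S+:1]/[O-:7]`. C6 carries an isopropyl group and one hydrogen, and it is double-bonded to S1. S1 bears the formal positive charge and O7 the formal negative charge. The other partner is `C[C:8](C)=[CH2:2]`. C8 carries two methyl groups, and C2 is a bare methylene end.

C6 and O7 are the two ends, with S1 between them. The alkene has two ends as well, so they can pair in two ways. I write both down. The substituted carbon at oxygen path is drawn as `CC(C)/[CH:6]=[S+:1]/[O-:7].C[C:8](C)=[CH2:2]>>CC(C)[C@@H:6]1[S:1][O:7][C:8](C)(C)[CH2:2]1`. There C6-C2 forms and O7-C8 forms. The substituted carbon at carbon path is drawn as `CC(C)/[CH:6]=[S+:1]/[O-:7].C[C:8](C)=[CH2:2]>>CC(C)[C@H:6]1[S:1][O:7][CH2:2][C:8]1(C)C`. There C6-C8 forms and O7-C2 forms. On either path C6-S1 drops to a single bond and C2-C8 drops to a single bond. Either way a five-membered ring results, with S1 and O7 bonded to each other in it. C8 ends up bonded to O7 on one path and to C6 on the other.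

Which pairing should have the lower barrier? The forecaster reasoned that the alkene would be the donor and the other partner the acceptor. The forecaster judged that C6 on the cationic sulfur would be the electrophilic end. The forecaster thought that the two methyl groups on C8 would push electron density onto C2 and make C2 the nucleophilic site. It reasoned that any developing positive charge would be stabilized at C8. The forecaster argued that joining C6 to C2 and O7 to C8 would be the electronically matched pairing. It argued that a bond from C6 to C8 would press the isopropyl group against the two methyl groups. The forecaster expected that the substituted carbon at oxygen path would have the lower barrier by a clear margin.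

Before any energy I fix the convention: energies are given in electronic energy at ωB97M-V/def2-TZVP//B3LYP-D3(BJ)/def2-SVP in the gas phase, unless something else is named, and a barrier is counted from the separated molecules. On the order of the two barriers, the blind forecast that the substituted carbon at oxygen path would have the lower barrier holds: the barrier in electronic energy above the separated molecules at ωB97M-V/def2-TZVP//B3LYP-D3(BJ)/def2-SVP in the gas phase on the substituted carbon at carbon path, 24.4 kcal/mol, is higher than that on the substituted carbon at oxygen path, 17.2 kcal/mol.

Now I commit to the comparison. The substituted carbon at oxygen path is favoured over the substituted carbon at carbon path, of the paths computed. Its size comes next: the barrier in electronic energy above the separated molecules at ωB97M-V/def2-TZVP//B3LYP-D3(BJ)/def2-SVP in the gas phase of the substituted carbon at oxygen path lies 7.2 kcal/mol below that of the substituted carbon at carbon path. The blind forecast of 4.0 kcal/mol for the gap by which the substituted carbon at oxygen path would lie below the other, both barriers taken in electronic energy above the separated molecules at ωB97M-V/def2-TZVP//B3LYP-D3(BJ)/def2-SVP in the gas phase, came out 3.2 kcal/mol too small.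

I move to the saddle points. At each one the reacting atoms form a ring of five atoms. How far has each bond come? By bond order is meant the Wiberg bond order in the IAO basis, at B3LYP-D3(BJ)/def2-SVP. The transition state is early in both paths.

I take the substituted carbon at oxygen path now. The optimised structure has C6-C2 at 2.19 Å and O7-C8 at 2.35 Å at the transition state of the substituted carbon at oxygen path. C6-C2 stands at 39% of its change in bond order, and O7-C8 stands at 24% of its change in bond order.

Then I turn to the substituted carbon at carbon path. Its saddle point shows C6-C8 at 2.26 Å and O7-C2 at 2.09 Å at the transition state of the substituted carbon at carbon path. C6-C8 stands at 38% of its change in bond order, and O7-C2 stands at 37% of its change in bond order. At the transition state of the substituted carbon at carbon path, C6-C8 and O7-C2 are about equally far along.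

One more comparison of barriers remains. The barrier in electronic energy above the separated molecules at B3LYP-D3(BJ)/def2-SVP in the gas phase on the substituted carbon at oxygen path, 6.8 kcal/mol, is lower than that on the substituted carbon at carbon path, 12.9 kcal/mol.

Last I turn to the two rings as drawn, `CC(C)[C@H]1CC(C)(C)OS1` and `CC(C)[C@H]1SOCC1(C)C`. The reaction energy in electronic energy between the separate, relaxed molecules of the two sides at ωB97M-V/def2-TZVP//B3LYP-D3(BJ)/def2-SVP in the gas phase on the substituted carbon at oxygen path, -38.4 kcal/mol, is lower than that on the substituted carbon at carbon path, -32.2 kcal/mol.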